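`C/[N+:4]([CH2-:1])=[CH:8]/c1ccc(F)cc1.Br[C:6]#[CH:3]>>C[N:4]1[CH2:1][CH:3]=[C:6](Br)[C@H:8]1c1ccc(F)cc1`

`C/[N+:4]([CH2-:1])=[CH:8]/c1ccc(F)cc1.CS[C:6]#[CH:3]>>CS[C:6]1=[CH:3][CH2:1][N:4](C)[C@@H:8]1c1ccc(F)cc1`

The pair shown is made of two reactions of a single class: from left to right as drawn, a 1,3-dipolar cycloaddition of an azomethine ylide to an alkyne each time.

Same in both reactions: the azomethine ylide on the left-hand side, `C/[N+:4]([CH2-:1])=[CH:8]/c1ccc(F)cc1`. N4 carries a methyl group and the formal positive charge. It is double-bonded to C8, which holds a hydrogen and the fluorophenyl ring, and single-bonded to C1, a methylene end with the formal negative charge. The partner on the left is a terminal alkyne, with C6 triple-bonded to C3 and a hydrogen on C3: `Br[C:6]#[CH:3]` in the bromo member, `CS[C:6]#[CH:3]` in the methylthio member.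

On the right-hand side each member has a single molecule, a five-membered ring running N4, C1, C3, C6, C8 and back to N4, with no formal charges left. Two bonds are new there, the same two in both members: C8-C6 forms and C1-C3 forms. The bond C8-N4 drops to a single bond. The triple bond C6-C3 is a double bond on the right-hand side, inside the ring. No bond is gone outright.

The one changed group is the substituent on C6: a bromine atom in the bromo member, a methylthio group bonded through sulfur in the methylthio member. On the left-hand side it stands on the alkyne carbon C6. On the right-hand side it stands on that same atom, now a ring carbon bonded to C8 and C3. So the group sits directly on an atom whose bonds change, on both sides of both reactions.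

Neither the kind of energy nor the level changes: each number is an electronic reaction energy at B3LYP-D3(BJ)/def2-SVP; one definition serves both members: right-hand side less left-hand side, taken between the separate, relaxed molecules of the two sides; the same structures, those optimised in the gas phase, are used in both media; a difference of 1.0 kcal/mol or less is too close to call; above that, the lower reaction energy is the more negative or less positive one.

In the gas phase, -89.3 kcal/mol is computed as the reaction energy of the bromo member, -85.1 kcal/mol as that of the methylthio member; the two differ by 4.2 kcal/mol, with the bromo member the lower.

Taken in a conductor-like polarizable continuum model of toluene, the reaction energy is -87.3 kcal/mol in the bromo member's case and -82.9 kcal/mol in the methylthio member's; the difference comes to 4.4 kcal/mol, and the lower value belongs to the bromo member.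

Subtracting the bromo member's reaction energy from the methylthio member's gives the energy of a formal exchange: the methylthio member's reaction forwards, the bromo member's backwards.

As the medium changes, the bromo member's reaction energy shifts by +2.0 kcal/mol, the methylthio member's by +2.2 kcal/mol: the difference goes from +4.2 kcal/mol to +4.4 kcal/mol, a change of 0.2 kcal/mol.

For 545 pairs from 374 reactions of the class, a reaction energy shifts by 2.3 kcal/mol in the median, a difference by 0.4 kcal/mol (sizes only); eight in ten differences change by 0.8 kcal/mol at most; ranking is possible in the gas phase for 468 pairs: in the conductor-like model of toluene the ranking comes out the same in 462, opposite in none, too close to call in 6; that count includes this pair.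

If a further pair from the class is to be judged, estimate the difference in the conductor-like model of toluene by the one in the gas phase; eight times out of ten the two lie within 0.8 kcal/mol; in 462 of the 468 ranked pairs the lower member stays the same; for a single reaction energy the median shift is 2.3 kcal/mol, two times the difference's 0.4 kcal/mol or more; the accuracy of the continuum model is not what these counts test.

This pair's own difference changes by 0.2 kcal/mol between the two settings, within the rule's 0.8 kcal/mol; and the bromo member keeps the lower reaction energy from the gas phase to the conductor-like model of toluene.

How often such an estimate holds was counted on some computed cases of the class; for further cases it may hold less often.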